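Question: how high is the barrier, and what does the transition state look like, when `N#C[CH:2]=O` adds across the double bond of `[CH2:3]=[C:1](C)C` to give `CC(C)CC(=O)C#N`?

The forecaster could see the drawn structures, the list of bonds that change, the level and the medium; it could see no energy, no length and no bond order from the calculation. The structures say this much. H2 starts on C2, the carbon that also carries the oxygen and the cyano group. C1 carries two methyl groups, and C3 is the methylene end of the alkene. C1-H2 forms, C3-C2 forms, and C2-H2 breaks. C1-C3 drops to a single bond. The reacting atoms C1, C3, C2 and H2 close a ring of four atoms at the transition state.

From that ring the forecaster reasoned toward the barrier. It reasoned that a ring this tight would let the orbitals of the two molecules overlap only poorly. The two forming bonds and the breaking bond could not, it argued, all be developed at once. The forecaster thought that the cyano group would make C2 more open to attack by C3. The forecaster assumed that the methyl groups would steady positive charge building on C1. Both effects were expected only to trim the penalty of the tight ring, so the barrier was expected to lie above those of pericyclic steps through wider rings. For the geometry, the forecaster argued that carbon-carbon bond making would trail the hydrogen transfer in such a ring. C2-H2 should therefore be stretched at the saddle point, and C3-C2 should still be long. The forecaster pictured the hydrogen about midway between its two carbons, and it concluded that the transition state would be central.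

Now the calculation, beginning with names: partner A is `N#C[CH:2]=O`, which bears C2 and H2, and partner B is `[CH2:3]=[C:1](C)C`, which bears C1 and C3. The geometry comes ahead of the energy. In the reactant the optimised structure has C2-H2 measuring 1.11 Å at the reactant end of the path, and the saddle point shows C2-H2 measuring 1.22 Å at the transition state. On this bond to hydrogen, the forecast of 1.45 Å for C2-H2 came out 0.23 Å too long. The new carbon-carbon bond appears with C3-C2 measuring 1.68 Å, against C3-C2 measuring 1.51 Å at the product end of the path. The blind forecast of 2.15 Å for C3-C2 at the transition state came out 0.47 Å too long. The other bond to hydrogen is found with C1-H2 measuring 1.75 Å. The hydrogen thus sits closer to C2 than in the forecaster's midway picture.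

How high is the climb? A convention is needed here: energies are given in electronic energy at ωB97M-V/def2-TZVP//B3LYP-D3(BJ)/def2-SVP in the gas phase, unless something else is named, and a barrier is counted from the separated molecules. Splitting the climb between the two molecules, the 32.9 kcal/mol of electronic energy to distort partner A, the 17.4 kcal/mol of electronic energy to distort partner B and the electronic interaction energy of -12.5 kcal/mol between them add up to the barrier of 37.8 kcal/mol in electronic energy above the separated molecules at B3LYP-D3(BJ)/def2-SVP in the gas phase. With the larger basis sets, the calculation finds a barrier in electronic energy above the separated molecules at M06-2X/def2-TZVP//B3LYP-D3(BJ)/def2-SVP in the gas phase that comes to 40.5 kcal/mol. The reference value is a barrier in electronic energy above the separated molecules at ωB97M-V/def2-TZVP//B3LYP-D3(BJ)/def2-SVP in the gas phase that comes to 40.3 kcal/mol. Set against that value, the blind forecast of 52.0 kcal/mol for the barrier in electronic energy above the separated molecules at ωB97M-V/def2-TZVP//B3LYP-D3(BJ)/def2-SVP in the gas phase came out 11.7 kcal/mol too high.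

How far have the bonds come at the saddle point? One definition belongs here: by bond order is meant the Wiberg bond order in the IAO basis, at B3LYP-D3(BJ)/def2-SVP. For the carbon-carbon bond, C3-C2 has covered 73% of the way to its product bond order at the transition state. For the two bonds to hydrogen, C2-H2 has covered 27% of the way to its product bond order, and C1-H2 has covered 19% of the way to its product bond order. The forecast that carbon-carbon bond making would trail the hydrogen transfer does not hold: C3-C2 is ahead of both bonds to hydrogen. Over all of them, the three forming and breaking bonds have made 39% of their change in bond order on average. As to where the saddle point lies along the path, the blind forecast that the transition state would be central does not hold: the saddle point is early.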